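The forecaster could see the structures of this case, the bonds that change, the level and the medium, and it could see no number of the calculation. The reaction as drawn is `COC(=O)[CH:4]=[N+:3]=[N-:9].CC(C)[C:1]#[C:5]C>>COC(=O)[C@@H:4]1[N:3]=[N:9][C:1](C(C)C)=[C:5]1C`.

As drawn, from left to right, this step is a 1,3-dipolar cycloaddition of a diazo compound to an alkyne. Partner A is `COC(=O)[CH:4]=[N+:3]=[N-:9]`, which bears N3, C4 and N9, and partner B is `C[C:5]#[C:1]C(C)C`, which bears C1 and C5.

Reading the drawing, C4 carries the ester group and a hydrogen, while N3 stands between C4 and the terminal nitrogen N9. Across the triple bond, C1 carries an isopropyl group and C5 a methyl group. Two bonds form, C4-C5 and N9-C1, and the product is a ring of five atoms holding C4, N3, N9, C1 and C5. C4-N3 drops to a single bond, and C1 and C5 remain joined by a double bond.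

From these structures alone, a disubstituted alkyne bearing only alkyl groups should be a sluggish partner in this step. The forecaster reasoned that the isopropyl group near N9 would add to the barrier above the encounter complex. The forecaster judged that C4-C5 would be the shorter forming bond since it would be the stronger bond made. N9-C1 was expected to stay further away. The step should release a great deal of energy, and the forecaster concluded that the transition state should be early.

The calculation begins with the two partners as they stand. Partner A has the HOMO of partner A at -6.8 eV at B3LYP-D3(BJ)/def2-SVP and the LUMO of partner A at -2.0 eV at B3LYP-D3(BJ)/def2-SVP. Partner B has the HOMO of partner B at -6.8 eV at B3LYP-D3(BJ)/def2-SVP and the LUMO of partner B at 1.2 eV at B3LYP-D3(BJ)/def2-SVP. Pairing these orbitals across the two molecules, the gap from the HOMO of partner A to the LUMO of partner B at B3LYP-D3(BJ)/def2-SVP, 8.0 eV, is larger than the gap from the HOMO of partner B to the LUMO of partner A at B3LYP-D3(BJ)/def2-SVP, 4.7 eV.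

The energies come next. For all of them, unless something else is named, barriers are counted from the complex of the two partners and given in electronic energy, in the gas phase, at ωB97M-V/def2-TZVP//B3LYP-D3(BJ)/def2-SVP. Across the whole step the calculation has a -40.4 kcal/mol reaction energy at ωB97M-V/def2-TZVP//B3LYP-D3(BJ)/def2-SVP in the gas phase, in electronic energy, between the minima at the two ends of the path. A first figure for the climb is a 16.5 kcal/mol barrier at B3LYP-D3(BJ)/def2-SVP in the gas phase, in electronic energy, above the separated molecules. The reference value is a 26.9 kcal/mol barrier at ωB97M-V/def2-TZVP//B3LYP-D3(BJ)/def2-SVP in the gas phase, in electronic energy, above the complex of the two partners. The blind forecast of 19.0 kcal/mol for the barrier in electronic energy above the complex of the two partners at ωB97M-V/def2-TZVP//B3LYP-D3(BJ)/def2-SVP in the gas phase proved 7.9 kcal/mol too low.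

The cost of that climb can be split by partner. Here the electronic distortion energy of partner B at B3LYP-D3(BJ)/def2-SVP in the gas phase, 12.2 kcal/mol, is smaller than that of partner A, 22.2 kcal/mol. Set against these stands an electronic interaction energy of -18.0 kcal/mol between the two distorted partners at the transition state at B3LYP-D3(BJ)/def2-SVP in the gas phase.

The geometry of the saddle point, which has a single imaginary frequency of 452i cm-1, is the next question. In the optimised structure one finds C4-C5 measuring 2.29 Å at the transition state. The forecast of 2.20 Å for C4-C5 proved 0.09 Å too short, which counts as a hit. The second new bond appears as N9-C1 measuring 2.20 Å. The forecast of 2.45 Å for N9-C1 proved 0.25 Å too long. The guess that C4-C5 would be the shorter forming bond did not hold. The finished ring has C4-C5 measuring 1.51 Å at the product end of the path and N9-C1 measuring 1.44 Å.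

How far have the bonds come at this point? By bond order is meant the Wiberg bond order in the IAO basis, by charge the IAO charge, at B3LYP-D3(BJ)/def2-SVP. The saddle point has a C4-C5 bond order of 0.28 at the transition state and an N9-C1 bond order of 0.30. The two partners there carry a net charge of 0.01 e on partner A at the transition state and a net charge of -0.01 e on partner B at the transition state. Along the path the bonds change in one stage. On the way to the product, C4-C5 has covered 29% of the way to its product bond order at the transition state, and N9-C1 has covered 28% of the way to its product bond order. C4-C5 and N9-C1 are about equally far along at the transition state, with a synchronicity of 0.98 at the transition state. The two forming bonds have made 28% of their change in bond order on average at the transition state. The blind forecast that the transition state would be early holds: this is an early transition state.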